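In `O=[N+]([O-])[c:8]1nc[cH:4][n:2][n:1]1.COC(C[C:6]#[CH:9])OC>>COC(C[c:6]1[cH:4]cn[c:8]([N+](=O)[O-])[cH:9]1)OC.[N:2]#[N:1]`, the bonds to make are C8-C9 and C4-C6, and the bonds to break are C8-N1 and N2-C4. As drawn, from left to right, this step is a Diels-Alder reaction of a triazine or pyridazine with an alkyne in which dinitrogen leaves in the same kinetic step. From the saddle point the path followed at this level leads down to the aromatic ring and dinitrogen and passes the bicyclic adduct's geometry without stopping at a minimum. The triazine `O=[N+]([O-])[c:8]1nc[cH:4][n:2][n:1]1` is a six-membered ring of three nitrogens and three carbons. C8 carries a nitro group and has N1 on one side and the unlabelled ring nitrogen on the other. C4 carries one hydrogen and has N2 on one side and an unlabelled ring carbon with its own hydrogen on the other. C8 and C4 are linked through N1 and N2 along one edge of the ring and through the two unlabelled ring atoms along the other. The alkyne `[CH:9]#[C:6]CC(OC)OC` has its triple bond at the end of the chain: C9 carries one hydrogen, and C6 carries a methylene group attached to a carbon with two methoxy groups and one hydrogen. New in the product `COC(C[c:6]1[cH:4]cn[c:8]([N+](=O)[O-])[cH:9]1)OC` is a six-membered ring with one nitrogen, in which C9 and its hydrogen stand between C8 with the nitro group and C6 with the side chain, and C4 with its hydrogen is bonded to C6. C9-C6, a triple bond in the alkyne, is a ring bond in the product. N1 and N2 leave the ring as `[N:2]#[N:1]`, and N1-N2 is its triple bond. In this class two molecules meet at the saddle point; level, geometries and harmonic frequencies: B3LYP-D3(BJ)/def2-SVP, gas phase; both barriers count from the separated molecules. No vibration is ever at rest; what all of them keep at absolute zero is the zero-point energy, and its change enters the barrier. This step's correction, +0.9 kcal/mol, is the barrier with zero-point energy, 13.6 kcal/mol, less the electronic barrier, 12.7 kcal/mol. The median of the corrections over 296 counted steps of this class is +0.8 kcal/mol; between +0.5 kcal/mol and +1.1 kcal/mol lie four of five; the step told here lies inside that range. To estimate a further step of this class, add 0.8 kcal/mol to its electronic barrier and expect to be within 0.3 kcal/mol, as for at least four in five counted steps. Tried on this step: 12.7 kcal/mol and 0.8 kcal/mol add up to 13.5 kcal/mol; the calculation gives 13.6 kcal/mol: 0.1 kcal/mol off, inside the margin.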